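Which groups sit on the reacting atoms? You can read them straight off the reaction: `CC[N+:9](=[CH2:1])[O-:5].C/[N:6]=[CH:2]/CC(F)F>>CC[N:9]1[CH2:1][C@H:2](CC(F)F)[N:6](C)[O:5]1`. The step drawn here, read from left to right, is a 1,3-dipolar cycloaddition of a nitrone to an imine. This way round is one of two ways in which these two partners could add; calculation alone does not settle which way such partners take in an experiment. Now take the molecules one at a time. The nitrone, `[CH2:1]=[N+:9]([O-:5])CC`, has a formally positive nitrogen, N9, which carries an ethyl group, a double bond to the methylene carbon C1, and the formally negative oxygen O5. What does the other partner bring? In the imine, `C/[N:6]=[CH:2]/CC(F)F`, N6 carries a methyl group and a double bond to C2, and C2 carries one hydrogen and a difluoroethyl group. Which bonds change? Two bonds form: C1-C2 joins the two carbons, and O5-N6 joins the nitrone's oxygen to the imine's nitrogen. C1-N9 drops to a single bond, and C2-N6 drops to a single bond. In the product, `CC[N:9]1[CH2:1][C@H:2](CC(F)F)[N:6](C)[O:5]1`, N9 and O5 bear no formal charge, and a five-membered ring runs N9, C1, C2, N6, O5. C2 is drawn there as a stereocentre. Each barrier stands above the separated molecules; every barrier here is an electronic energy at B3LYP-D3(BJ)/def2-SVP; the structures are the gas-phase ones throughout, and a solvent model is laid on them in single-point calculations. This step's barrier is 16.1 kcal/mol in a conductor-like polarizable continuum model of acetonitrile and 15.1 kcal/mol in the SMD (solvation model based on density) continuum model of acetonitrile, a shift of -1.0 kcal/mol with the change of model. With 65 steps of this class counted, the shifts centre on a median of -1.1 kcal/mol, with eight of ten inside -1.7 kcal/mol to -0.6 kcal/mol; this step does not belong to those counted and lies within that span; like most steps that carry a note of their own, this step was left out of the count. If a further step of this class is in question, the class's rule gives that step's barrier in the SMD model of acetonitrile as the one in the conductor-like model of acetonitrile less 1.1 kcal/mol, plus or minus 0.6 kcal/mol (so far does the span reach from its median); what the margin covers is the shift's spread among the counted steps, not a model's error; the margin of this class is larger than half of its median shift (0.6 kcal/mol against 1.1 kcal/mol): in eight of ten counted steps the barrier shifts the same way, by -1.7 kcal/mol at one end and -0.6 kcal/mol at the other. On the present step 16.1 kcal/mol less 1.1 kcal/mol comes out at 15.0 kcal/mol; computed in the SMD model of acetonitrile, the barrier is 15.1 kcal/mol, a distance of 0.1 kcal/mol, inside the margin; had nothing been taken off, 1.0 kcal/mol would lie between the two.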